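`O=C(C(F)(F)F)[C:1]([CH:9]=[CH2:5])=[N+:7]=[N-:4]`

The carbon C1 carries three groups: a vinyl group, in which C9 is joined to the methylene end C5; a diazo group, in which N7 stands on C1 and N4 is the terminal nitrogen; and a carbonyl group that bears a trifluoromethyl group. As drawn, N7 has the formal positive charge and N4 the formal negative charge. The methylene end of the vinyl group and the terminal nitrogen are the two atoms that have to meet. The reaction as drawn is `O=C(C(F)(F)F)[C:1]([CH:9]=[CH2:5])=[N+:7]=[N-:4]>>O=C(C(F)(F)F)[C:1]1=[CH:9][CH2:5][N:4]=[N:7]1`.

The step drawn here, read from left to right, is a 1,5-electrocyclisation of a vinyldiazo compound to a 3H-pyrazole.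

The new bond is C5-N4. In the same step, C5-C9 and C1-N7 drop to single bonds and C9-C1 rises to a double bond. The product carries a five-membered ring, and the carbonyl group with its trifluoromethyl group stays outside that ring.

How high is the saddle point between these two structures? What follows is electronic energy at ωB97M-V/def2-TZVP on geometries from B3LYP-D3(BJ)/def2-SVP in the gas phase wherever nothing else is named, with each barrier counted from the reactant at its lowest located minimum. The calculation finds for this step a 29.3 kcal/mol barrier in electronic energy above the reactant at its lowest located minimum at ωB97M-V/def2-TZVP//B3LYP-D3(BJ)/def2-SVP in the gas phase.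

What becomes of that number as the energy takes in further terms? Zero-point energy comes in next, and with it the step has a 28.3 kcal/mol barrier in electronic energy with zero-point energy above the reactant at its lowest located minimum at ωB97M-V/def2-TZVP//B3LYP-D3(BJ)/def2-SVP in the gas phase. For comparison, going from electronic energy to electronic energy with zero-point energy at B3LYP-D3(BJ)/def2-SVP in the gas phase moves the barrier, counted from the reactant at its lowest located minimum, by 0.9 kcal/mol, which counts as about the same.

And in enthalpy? Here the step has a 27.7 kcal/mol barrier in enthalpy above the reactant at its lowest located minimum at ωB97M-V/def2-TZVP//B3LYP-D3(BJ)/def2-SVP in the gas phase. Beside that number, going from electronic energy to enthalpy at B3LYP-D3(BJ)/def2-SVP in the gas phase lowers the barrier, counted from the reactant at its lowest located minimum, by 1.6 kcal/mol.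

What does free energy make of it? The calculation places the step at a 29.3 kcal/mol barrier in free energy (harmonic, 1 atm) above the reactant at its lowest located minimum at ωB97M-V/def2-TZVP//B3LYP-D3(BJ)/def2-SVP in the gas phase. For comparison, going from electronic energy to free energy (harmonic, 1 atm) at B3LYP-D3(BJ)/def2-SVP in the gas phase moves the barrier, counted from the reactant at its lowest located minimum, by 0.0 kcal/mol, which counts as about the same.

Does the treatment of the low modes matter here? With that treatment the step has a 29.1 kcal/mol barrier in free energy (low modes after Grimme, 1 atm) above the reactant at its lowest located minimum at ωB97M-V/def2-TZVP//B3LYP-D3(BJ)/def2-SVP in the gas phase. Alongside it, going from electronic energy to free energy (low modes after Grimme, 1 atm) at B3LYP-D3(BJ)/def2-SVP in the gas phase moves the barrier, counted from the reactant at its lowest located minimum, by 0.2 kcal/mol, which counts as about the same.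

What about the standard state? The standard state of a free energy is the concentration or pressure at which every species is taken to stand when that free energy is quoted. With the other standard state, the step has a 29.3 kcal/mol barrier in free energy (harmonic, 1 M) above the reactant at its lowest located minimum at ωB97M-V/def2-TZVP//B3LYP-D3(BJ)/def2-SVP in the gas phase. With both changes made, the step has a 29.1 kcal/mol barrier in free energy (low modes after Grimme, 1 M) above the reactant at its lowest located minimum at ωB97M-V/def2-TZVP//B3LYP-D3(BJ)/def2-SVP in the gas phase.

Which value does each level of theory give on the same geometries? Keeping the structures of the saddle point and of the minima on both sides as B3LYP-D3(BJ)/def2-SVP gave them, the barrier in electronic energy above the reactant at its lowest located minimum in the gas phase is 29.1 kcal/mol at B3LYP-D3(BJ)/def2-SVP, 27.1 kcal/mol at B3LYP/6-31G(d), 32.7 kcal/mol at M06-2X/def2-TZVP, 30.7 kcal/mol at ωB97X-D/def2-TZVP and 29.3 kcal/mol at ωB97M-V/def2-TZVP.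

How does each level stand against the one that supplied the structures? Taking them in turn, going from B3LYP-D3(BJ)/def2-SVP to B3LYP/6-31G(d)//B3LYP-D3(BJ)/def2-SVP, in electronic energy in the gas phase, lowers the barrier, counted from the reactant at its lowest located minimum, by 2.0 kcal/mol. Next, going from B3LYP-D3(BJ)/def2-SVP to M06-2X/def2-TZVP//B3LYP-D3(BJ)/def2-SVP, in electronic energy in the gas phase, raises the barrier, counted from the reactant at its lowest located minimum, by 3.6 kcal/mol. Then, going from B3LYP-D3(BJ)/def2-SVP to ωB97X-D/def2-TZVP//B3LYP-D3(BJ)/def2-SVP, in electronic energy in the gas phase, raises the barrier, counted from the reactant at its lowest located minimum, by 1.6 kcal/mol.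

Where does the step lead? The step has a reaction energy in electronic energy between the minima at the two ends of the path at ωB97M-V/def2-TZVP//B3LYP-D3(BJ)/def2-SVP in the gas phase that comes to -5.2 kcal/mol. The step also has a reaction energy in electronic energy between the minima at the two ends of the path at B3LYP-D3(BJ)/def2-SVP in the gas phase that comes to 2.3 kcal/mol.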